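Notes to self on the cycloaddition `CS[c:9]1o[cH:3][cH:4][cH:1]1.C/[CH:5]=[CH:7]/C#N>>CS[C@@:9]12O[C@@H:3]([CH:4]=[CH:1]1)[C@H:5](C)[C@H:7]2C#N`. Start with what sits where. The furan `CS[c:9]1[cH:1][cH:4][cH:3]o1` carries a methylthio group on C9, and C9 is bonded to the ring oxygen and to C1. C3, the other carbon next to the oxygen, bears only a hydrogen. In the alkene `C/[CH:5]=[CH:7]/C#N`, C5 carries the methyl group and C7 carries the cyano group. Two new bonds are needed. C9-C7 forms and C3-C5 forms. In the drawn product, C9-C1 drops to a single bond, C4-C3 drops to a single bond, C7-C5 drops to a single bond, and C1-C4 rises to a double bond. The reacting atoms make a ring of six atoms at the saddle point, and the approach treated is the endo one. The product `CS[C@:9]12[CH:1]=[CH:4][C@H:3](O1)[C@H:5](C)[C@H:7]2C#N` is bicyclic, with the oxygen bridging C9 and C3.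

Now what one would expect with only the structures in hand. The forecaster reasoned that the methylthio group pushes electron density into the diene and that the cyano group makes the alkene electrophilic. It reasoned that the methyl group on C5 should work against the reaction, so the barrier should lie above that of a nitrile alkene lacking it. The forecaster thought of furan as a reluctant diene, because the stabilisation of the ring that is given up should be only partly repaid by the two new bonds. It reasoned that the oxygen bridge should cost something as well. The forecaster concluded that the climb would be on the high side and that the energy released would be small.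

Convention for the energies: what follows is electronic energy at ωB97M-V/def2-TZVP on geometries from B3LYP-D3(BJ)/def2-SVP in the gas phase wherever nothing else is named, with each barrier counted from the separated molecules. For this saddle point the calculation gives a barrier of 19.7 kcal/mol in electronic energy above the separated molecules at ωB97M-V/def2-TZVP//B3LYP-D3(BJ)/def2-SVP in the gas phase. On the height of the climb, the blind forecast of 24.0 kcal/mol for the barrier in electronic energy above the separated molecules at ωB97M-V/def2-TZVP//B3LYP-D3(BJ)/def2-SVP in the gas phase came out 4.3 kcal/mol too high. The product side comes out as a reaction energy in electronic energy between the separate, relaxed molecules of the two sides at ωB97M-V/def2-TZVP//B3LYP-D3(BJ)/def2-SVP in the gas phase that comes to -14.5 kcal/mol. The blind forecast of -11.0 kcal/mol for the reaction energy in electronic energy between the separate, relaxed molecules of the two sides at ωB97M-V/def2-TZVP//B3LYP-D3(BJ)/def2-SVP in the gas phase came out 3.5 kcal/mol too high.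

The same geometries can be re-evaluated with other functionals, and then the barrier in electronic energy above the separated molecules in the gas phase, always with the saddle point and the minima on both sides as optimised at B3LYP-D3(BJ)/def2-SVP, comes to 15.3 kcal/mol at B3LYP-D3(BJ)/def2-SVP, 16.5 kcal/mol at M06-2X/6-31G(d), 19.3 kcal/mol at ωB97X-D/6-311+G(d,p), 21.8 kcal/mol at ωB97X-D/def2-TZVP and 19.7 kcal/mol at ωB97M-V/def2-TZVP. Taking the shifts one at a time, set against B3LYP-D3(BJ)/def2-SVP, M06-2X/6-31G(d)//B3LYP-D3(BJ)/def2-SVP raises the barrier, counted from the separated molecules, by 1.2 kcal/mol, both in electronic energy in the gas phase. Next, set against B3LYP-D3(BJ)/def2-SVP, ωB97X-D/6-311+G(d,p)//B3LYP-D3(BJ)/def2-SVP raises the barrier, counted from the separated molecules, by 4.0 kcal/mol, both in electronic energy in the gas phase. For the third, set against B3LYP-D3(BJ)/def2-SVP, ωB97X-D/def2-TZVP//B3LYP-D3(BJ)/def2-SVP raises the barrier, counted from the separated molecules, by 6.4 kcal/mol, both in electronic energy in the gas phase. Solvent models come at the end of the list. For acetonitrile, going from the gas phase to a conductor-like polarizable continuum model of acetonitrile at B3LYP-D3(BJ)/def2-SVP, in electronic energy, moves the barrier, counted from the separated molecules, by 0.8 kcal/mol, which counts as about the same, and going from the gas phase to the SMD (solvation model based on density) continuum model of acetonitrile at B3LYP-D3(BJ)/def2-SVP, in electronic energy, moves the barrier, counted from the separated molecules, by 0.6 kcal/mol, which counts as about the same. For toluene, going from the gas phase to a conductor-like polarizable continuum model of toluene at B3LYP-D3(BJ)/def2-SVP, in electronic energy, moves the barrier, counted from the separated molecules, by 0.4 kcal/mol, which counts as about the same, and going from the gas phase to the SMD (solvation model based on density) continuum model of toluene at B3LYP-D3(BJ)/def2-SVP, in electronic energy, moves the barrier, counted from the separated molecules, by 0.8 kcal/mol, which counts as about the same.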